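Look at the groups in the drawing: `FC(F)(F)c1cccc([C:3]#[N+:4][CH2-:6])c1.FC(F)(F)[C:5]#[N:1]>>FC(F)(F)c1cccc([C:3]2=[N:4][CH2:6][N:1]=[C:5]2C(F)(F)F)c1`. Here partner A is `[CH2-:6][N+:4]#[C:3]c1cccc(C(F)(F)F)c1`, which bears C3, N4 and C6, and partner B is `[N:1]#[C:5]C(F)(F)F`, which bears N1 and C5. C3 carries a benzene ring with a trifluoromethyl group in the meta position, C5 carries a trifluoromethyl group of its own, and C6 is a methylene end with a formal negative charge, bonded to the formally positive N4.

The step drawn here, read from left to right, is a 1,3-dipolar cycloaddition of a nitrile ylide to a cyano group.

Two bonds have to form, C3-C5 and C6-N1. The product holds a five-membered ring. C5-N1 is drawn triple in partner B and double in the product, and C3-N4 is drawn triple in partner A and double in the product. How far apart are the atoms of the new bonds at the saddle point? The optimised structure has C3-C5 at 2.25 Å and C6-N1 at 2.55 Å at the transition state.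

How far has each new bond come there? The bond orders are of Wiberg's kind, in the IAO basis and the charges are IAO charges, at B3LYP-D3(BJ)/def2-SVP. The saddle point carries C3-C5 with a bond order of 0.26 at the transition state and C6-N1 with a bond order of 0.16. C3-C5 has made 22% of its change in bond order, and C6-N1 has made 13% of its change in bond order. Two of the bonds that lose order in the calculation stand beside them, with C5-N1 with a bond order of 2.63 and C6-N4, drawn single on both sides, with a bond order of 1.60.

Where does this point lie between reactants and product? On average the two forming bonds stand at 18% of their change in bond order, and this is an early transition state. Does an intermediate interrupt the way? The path runs in one stage.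

Which partner gives electrons? Of the two orbital pairings, the gap from the HOMO of partner B to the LUMO of partner A at B3LYP-D3(BJ)/def2-SVP, 8.7 eV, is larger than the gap from the HOMO of partner A to the LUMO of partner B at B3LYP-D3(BJ)/def2-SVP, 4.8 eV. The charges on the two molecules settle the direction: partner A has given up 0.23 e of charge at the transition state, and partner B has taken up 0.23 e of charge at the transition state.

How high is the climb? Unless something else is named, barriers are counted from the separated molecules and given in free energy (low modes after Grimme, 1 M), in the gas phase, at ωB97M-V/def2-TZVP//B3LYP-D3(BJ)/def2-SVP. The calculation gives a barrier of 11.3 kcal/mol in free energy (low modes after Grimme, 1 M) above the separated molecules at ωB97M-V/def2-TZVP//B3LYP-D3(BJ)/def2-SVP in the gas phase.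

Where does the step end? It closes with a reaction energy of -55.5 kcal/mol in free energy (low modes after Grimme, 1 M) between the separate, relaxed molecules of the two sides at ωB97M-V/def2-TZVP//B3LYP-D3(BJ)/def2-SVP in the gas phase.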